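Start with the groups on the reacting atoms. In the diene `C=CC(=C)Cl`, written with labels as `Cl[C:8]([CH:2]=[CH2:3])=[CH2:7]`, the chlorine sits on C8, an inner carbon of the four-carbon chain. C3 and C7 are its two methylene ends, and C2 carries one hydrogen. In the ring partner `O=C1C=CC(=O)C(F)=C1`, with labels `O=C1C=C(F)C(=O)[CH:1]=[CH:9]1`, C1 and C9 are joined by a double bond, and each of them stands next to a carbonyl carbon. The fluorine is on the other double bond of that ring, which takes no part.

Which bonds must change to reach `O=C1C(F)=CC(=O)[C@@H:9]2[CH2:7][C:8](Cl)=[CH:2][CH2:3][C@H:1]12`? Two new bonds are needed: C3-C1 forms and C7-C9 forms. C3-C2 drops to a single bond, C8-C7 drops to a single bond and C1-C9 drops to a single bond, while C2-C8 rises to a double bond. The chlorine therefore ends up on the double bond of the newly closed carbocycle.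

What does the saddle point look like? There the reacting atoms form a ring of six atoms, and the approach is endo. This structure and the minima on both sides were optimised at B3LYP-D3(BJ)/def2-SVP in the gas phase; the other levels are single points on those structures.

How high is the barrier, and how does the number differ from one level to another? A convention is needed before any energy appears: energies are given in electronic energy at B3LYP-D3(BJ)/def2-SVP in the gas phase, unless something else is named, and a barrier is counted from the separated molecules.

What does leaving the geometry's own level do to the number? Taking the level with the same basis set to begin with, set against B3LYP-D3(BJ)/def2-SVP, B3LYP/def2-SVP//B3LYP-D3(BJ)/def2-SVP raises the barrier, counted from the separated molecules, by 12.8 kcal/mol, both in electronic energy in the gas phase. For the remaining level, set against B3LYP-D3(BJ)/def2-SVP, ωB97M-V/def2-TZVP//B3LYP-D3(BJ)/def2-SVP raises the barrier, counted from the separated molecules, by 6.9 kcal/mol, both in electronic energy in the gas phase.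

And the barriers themselves? At the geometry's own level the calculation finds a barrier of 6.4 kcal/mol in electronic energy above the separated molecules at B3LYP-D3(BJ)/def2-SVP in the gas phase. The single point that comes next yields a barrier of 19.3 kcal/mol in electronic energy above the separated molecules at B3LYP/def2-SVP//B3LYP-D3(BJ)/def2-SVP in the gas phase. The third entry is a barrier of 13.4 kcal/mol in electronic energy above the separated molecules at ωB97M-V/def2-TZVP//B3LYP-D3(BJ)/def2-SVP in the gas phase.

What of the energy of the whole step? The optimisation level has a -44.6 kcal/mol reaction energy in electronic energy between the separate, relaxed molecules of the two sides at B3LYP-D3(BJ)/def2-SVP in the gas phase. Next in the same order stands a -35.5 kcal/mol reaction energy in electronic energy between the separate, relaxed molecules of the two sides at B3LYP/def2-SVP//B3LYP-D3(BJ)/def2-SVP in the gas phase. The series closes with a -46.0 kcal/mol reaction energy in electronic energy between the separate, relaxed molecules of the two sides at ωB97M-V/def2-TZVP//B3LYP-D3(BJ)/def2-SVP in the gas phase.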